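We put the drawing on the board and read outward from the reacting atoms: `C1(C[N:1]2CCC[C@H]2C(O)=O)=C(C(=O)O)N2[C@H](S1)[C@@H]([C@@H](C)O)C2=O.[CH3:5][Br:8]>>C[C@@H](O)[C@H]1C(=O)N2C(C(=O)O)=C(C[N@@+:1]3([CH3:5])CCC[C@H]3C(=O)O)S[C@H]12.[Br-:8]`. N1 is a ring nitrogen in a five-membered ring and carries three carbons. Two of them belong to that ring, and one of these two bears a carboxylic acid group. The third is a methylene group that joins N1 to a ring double bond. C5 carries three hydrogens and Br8. In the products, N1 bears C5 as a fourth carbon and a positive formal charge, and Br8 stands alone as bromide. So N1-C5 forms and C5-Br8 breaks.

The drawing shows a substitution of halide by a tertiary amine.

What do we want to know? How high is the saddle point of this step? And how many different numbers can stand for that one saddle point?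

Now we need an energy. Counting starts at the separated molecules, with gas-phase electronic energy, unless said otherwise. Both geometries and energies were taken from OrbMol v2 (a neural network potential). This step has a barrier of 21.0 kcal/mol above the separate molecules, in electronic energy. The barrier comes from one starting conformer.

What happens when we change the kind of energy? The treatment of low modes after Grimme gives each vibration an entropy between that of a harmonic oscillator and that of a free rotor, the softer vibrations lying closer to the rotor, while zero-point energy and enthalpy stay harmonic. In free energy (low modes after Grimme, 298 K, 1 atm), the barrier counted from the separate molecules lies 14.0 kcal/mol above its value in electronic energy. Written out, the step has a barrier of 35.0 kcal/mol above the isolated molecules, in free energy.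

And where do we put the zero? Two partners give us two places to begin the count, so we ask how far apart those two places lie. Counting from the complex of the two partners instead of the separated molecules adds 7.0 kcal/mol to the electronic barrier. On the board, the step then carries a barrier of 28.0 kcal/mol above the two partners' complex, in electronic energy. Beside it we write a barrier of 30.6 kcal/mol above the two partners' complex, in free energy. The potential was fitted to ωB97M-V with def2-TZVPD.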